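`C1O[C@@H]2[C@H]1[O:9][CH2:4]2>>C1O[C@@H]2[C@H]1[O+:9]=[C-:4]2.[H][H]` is the first reaction of the case discussed, and `[H]/N=C1/CC[CH2:8][CH2:11][O:5]1>>[H]/N=C(/CC[CH3:8])[O+:5]=[CH-:11]` is the second reaction. Do the two barriers keep their order and their distance from each other on the way from electronic energy to free energy?

The reactant of the first reaction, `C1O[C@@H]2[C@H]1[O:9][CH2:4]2`, is a bicyclic diether built of carbon, oxygen and hydrogen alone. Two four-membered rings share a carbon-carbon bond, and each ring holds one oxygen, one methylene group and the two shared carbons. C4 is the methylene carbon of one of these rings. It is bonded to the ring oxygen O9, to one of the shared carbons, and to the hydrogens H4a and H4b. C4-H4a breaks and C4-H4b breaks, both at the same carbon. H4a-H4b forms, and the two hydrogens leave as dihydrogen, `[H][H]`. C4-O9 rises to a double bond in the drawing of the product. That product, `C1O[C@@H]2[C@H]1[O+:9]=[C-:4]2`, keeps both rings and every carbon and oxygen of the reactant. C4 now has two neighbours and is drawn with a formal negative charge, O9 with a formal positive one. The other oxygen and the other methylene group are untouched in the drawing. At the transition state three of the four named atoms form a ring, and a bond that changes lies outside it.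

The reactant of the second reaction, `[H]/N=C1/CC[CH2:8][CH2:11][O:5]1`, is monocyclic. Its six-membered ring holds one oxygen and five carbons; one of these carbons carries a double bond to a nitrogen outside the ring, and that nitrogen bears one hydrogen. O5 is the ring oxygen, placed between the imine carbon and C11. C11 is a methylene carbon, and H11 is one of its two hydrogens. C8 is the neighbouring methylene carbon of the ring. C8-C11 breaks, and with it the ring opens. C11-H11 breaks and C8-H11 forms: the hydrogen passes from one carbon to its former neighbour. C11-O5 rises to a double bond in the drawing of the product. The product, `[H]/N=C(/CC[CH3:8])[O+:5]=[CH-:11]`, is an open chain. C8 has become the methyl end of a propyl group on the imine carbon. C11 keeps one hydrogen, is held by O5 alone, and is drawn with a formal negative charge; O5 is drawn with a formal positive one. The imine group appears unchanged on both sides. Here too three of the four named atoms form a ring at the transition state, and a bond that changes lies outside it.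

Read side by side, the drawings share a motif. In each, a methylene carbon next to a ring oxygen gives up two of its four bonds and is drawn at the end with a negative formal charge and a double bond to a positively charged oxygen. In each, one bond forms and two break, and the new bond is a bond to hydrogen. The differences are several. One reactant has two rings and two oxygens, the other one ring, one oxygen and a nitrogen. In the first reaction both bonds that break are carbon-hydrogen bonds and the carbon skeleton is whole at the end; in the second reaction one of them is a carbon-carbon bond of the ring, and the ring is gone at the end. The hydrogens of the first reaction leave the molecule; the hydrogen of the second reaction is kept, on another carbon. One of these points concerns the count of molecules: the first reaction turns one molecule into two, the second reaction one into one; in both a hydrogen is among the atoms whose bonds form or break.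

How high is each barrier, and in which kind of energy? The level is ωB97M-V/def2-TZVP on geometries from B3LYP-D3(BJ)/def2-SVP in the gas phase throughout; each barrier is counted from the minimum at the reactant end of the path. Zero-point and thermal terms come from the frequencies at B3LYP-D3(BJ)/def2-SVP, at 298.15 K. For the first reaction, in kcal/mol: 94.1 in electronic energy, 87.5 with zero-point energy, 87.7 as an enthalpy, 87.1 as a free energy (harmonic, 1 atm), 87.1 as a free energy (low modes after Grimme, 1 M). The barrier of the second reaction, kind by kind, in kcal/mol: 94.3 (electronic energy), 89.4 (with zero-point energy), 89.6 (enthalpy), 89.2 (free energy, harmonic, 1 atm), 89.2 (free energy, low modes after Grimme, 1 M).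

Five kinds of energy give four steps for each reaction. What does the zero-point energy do to each barrier? Adding zero-point energy moves the first reaction's barrier by -6.6 kcal/mol and the second reaction's by -4.9 kcal/mol: the first reaction's step is the lower by 1.7 kcal/mol. The thermal terms come next. What happens to each barrier between enthalpy and the harmonic free energy? From enthalpy to free energy (harmonic, 1 atm) the first reaction's barrier shifts by -0.6 kcal/mol and the second's by -0.4 kcal/mol: the two steps are about the same. The final entry of each series is given at another standard state and with another treatment of the low modes. A move of the standard state from 1 atm to 1 M changes neither free-energy barrier: one species goes in and one saddle point comes out in each reaction.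

Where does each zero-point step stand among computed reactions of its own kind? In the calculation, -6.6 kcal/mol is the first reaction's zero-point step; the 1,588 computed reactions in which one molecule ends as more have a median of -4.2 kcal/mol, with the first tenth at -6.1 kcal/mol and the last at -2.3 kcal/mol: it lies below the first. The ring opening is set against another group of reactions: among the 5,363 computed reactions in which one molecule stays one the zero-point step has a median of -2.2 kcal/mol and its first and last tenth at -3.9 kcal/mol and -0.9 kcal/mol: the second reaction's, -4.9 kcal/mol, lies below the first. The question of the opening can now be taken up: in electronic energy the two barriers lie within 1.0 kcal/mol of each other; in free energy (low modes after Grimme, 1 M) the second reaction's is the higher by 2.1 kcal/mol. Next comes a count over computed reactions taken two by two: as in 73 of 100 pairs of this kind, the reaction whose molecule ends as more has the lower zero-point step.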